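Let us put the two molecules side by side on the board. One is `N[C:5](O)=[O:8]`, where C5 is drawn with a double bond to O8 and also bears an amino group and a hydroxy group. The other is `[H]/[N:1]=[C:2](\C)N`, where C2 is drawn with a double bond to N1; C2 also bears a carbon substituent and an amino group, and N1 holds one hydrogen. The product is `C[C@:2]1(N)[O:8][C@:5](N)(O)[NH:1]1`, a ring of four atoms as drawn, running N1, C2, O8, C5.

We read the changes off the drawings. N1-C5 forms. C2-O8 forms. C5-O8 drops to a single bond, and C2-N1 drops to a single bond as well. Two bonds form, nothing breaks outright, and the reacting atoms close a ring of four atoms at the transition state.

How high is the climb? Before we look at this case itself, we ask what its relatives can tell us. By what do we group them?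

The class is defined by the bonds that form and change their bond order (N1-C5 and C2-O8 form, and C5-O8 and C2-N1 change their bond order), by two reactant molecules and by the RGD1 data set, computed anew at B3LYP-D3(BJ)/def2-SVP; nothing else is shared by rule. The numbers of the class are counted over the 34 reactions of this class from the RGD1 data set that we have computed anew, each with a path of our own that joins its two ends.

We need a convention for what comes next: energies are given in electronic energy at ωB97M-V/def2-TZVP//B3LYP-D3(BJ)/def2-SVP in the gas phase, unless something else is named, and a barrier is counted from the complex of the two partners.

How close does such a card come when it is tried on its own entries? The test over them yields a mean absolute error of 10.0 kcal/mol for the card's own estimate of the barrier in electronic energy (the median of the other members), each member left out in turn.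

Now the spread. The anchor is a median barrier of the class of 41.6 kcal/mol in electronic energy above the complex of the two partners. Around it we find a 10th-percentile barrier of the class of 26.3 kcal/mol and a 90th-percentile barrier of the class of 57.0 kcal/mol.

What does that say for our pair of molecules? Here the class card's estimate of 41.2 kcal/mol for the barrier in electronic energy above the complex of the two partners at ωB97M-V/def2-TZVP//B3LYP-D3(BJ)/def2-SVP in the gas phase, made without this reaction, came out 21.4 kcal/mol too low.

For the step itself the path search returns a barrier of 62.6 kcal/mol in electronic energy above the complex of the two partners at ωB97M-V/def2-TZVP//B3LYP-D3(BJ)/def2-SVP in the gas phase. Where does the four-membered product lie against the starting complex? The two end points are separated by a reaction energy of 37.9 kcal/mol in electronic energy between the minima at the two ends of the path at ωB97M-V/def2-TZVP//B3LYP-D3(BJ)/def2-SVP in the gas phase.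

Now we turn to the geometry of the saddle point. Which lengths do the two new bonds have among the relatives? We note a median N1-C5 length of 1.96 Å at the transition states of the class, with a 10th-percentile N1-C5 length of 1.54 Å. For the other new bond there is a median C2-O8 length of 1.83 Å.

How do the card's length estimates do for our case? For the nitrogen-carbon contact, the class card's estimate of 1.98 Å for N1-C5 at the transition state, made without this reaction, came out 0.43 Å too long. For the carbon-oxygen contact, the class card's estimate of 1.82 Å for C2-O8 at the transition state, made without this reaction, came out 0.27 Å too short.

The optimised saddle point itself has N1-C5 at 1.55 Å and C2-O8 at 2.09 Å at the transition state.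

Which of the two new bonds has come further, and where along the path does the saddle point lie? A word on the yardstick: by bond order is meant the Wiberg bond order in the IAO basis, at B3LYP-D3(BJ)/def2-SVP. On that yardstick, at the transition state, N1-C5 is further along than C2-O8, and the transition state is central.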